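Notes to self, starting from the drawing: `Cl[C:1]([CH:2]=[C:5]=[O:7])=[O:4]` and `Cl[C:3]#[CH:8]`. In the first molecule C1 carries a chlorine and the doubly bonded acyl oxygen O4. C1 is joined to C2, a carbon with one hydrogen, and C2 sits next to the ketene carbon C5. C5 holds O7 by a double bond and bears no other group. The chain O4, C1, C2, C5 therefore has the acyl oxygen at one end and the ketene carbon at the other. In the second molecule a triple bond joins C3, which carries the other chlorine, to C8, which carries a hydrogen. The two alkyne ends differ, and that is the whole fork: each end can go to either end of the chain.

The first orientation is `Cl[C:1]([CH:2]=[C:5]=[O:7])=[O:4].Cl[C:3]#[CH:8]>>Cl[c:1]1[cH:2][c:5](=[O:7])[c:3](Cl)[cH:8][o:4]1`. Here O4-C8 forms and C5-C3 forms. The chlorine-bearing carbon is bonded to the ketene carbon in this path, the substituted carbon at ketene carbon path, and the product is `O=c1cc(Cl)occ1Cl`. The second orientation is `Cl[C:1]([CH:2]=[C:5]=[O:7])=[O:4].Cl[C:3]#[CH:8]>>Cl[c:1]1[cH:2][c:5](=[O:7])[cH:8][c:3](Cl)[o:4]1`. Here O4-C3 forms and C5-C8 forms. The chlorine-bearing carbon is bonded to the acyl oxygen in this path, the substituted carbon at acyl oxygen path, and the product is `[O:7]=[c:5]1[cH:2][c:1](Cl)[o:4][c:3](Cl)[cH:8]1`. Each product is a six-membered ring with one oxygen in the ring. Both paths form two bonds. The remaining four bonds that change are the same four on both paths: C1-C2, O4-C1, C2-C5 and C8-C3.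

What would one expect from the structures alone? The forecaster reasoned that C5 would be the electrophilic terminus of the chain and O4 the nucleophilic one. It reasoned that chlorine on the alkyne would donate its lone pair into the pi system, and that the carbon remote from chlorine would then carry the larger share of the pi density. C8 should therefore be the end that attacks C5. Positive character should then build at C3, where the chlorine lone pair could stabilize it. O4 would then close onto C3. The opposite orientation would put that positive character on C8, with nothing there to stabilize it. The forecaster expected that the acyl oxygen path would have the lower barrier, and it guessed a size for the gap.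

Barriers are counted from the separated molecules; unless something else is named they are given in electronic energy, in the gas phase, at ωB97M-V/def2-TZVP//B3LYP-D3(BJ)/def2-SVP. The blind forecast that the substituted carbon at acyl oxygen path would have the lower barrier holds: the barrier in electronic energy above the separated molecules at ωB97M-V/def2-TZVP//B3LYP-D3(BJ)/def2-SVP in the gas phase on the substituted carbon at acyl oxygen path, 24.0 kcal/mol, is lower than that on the substituted carbon at ketene carbon path, 28.5 kcal/mol. On the size of the gap, the blind forecast of 3.0 kcal/mol for the gap by which the substituted carbon at acyl oxygen path would lie below the other, both barriers taken in electronic energy above the separated molecules at ωB97M-V/def2-TZVP//B3LYP-D3(BJ)/def2-SVP in the gas phase, came out 1.5 kcal/mol too small, which counts as a hit.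

Now the saddle points, one path at a time. Bond orders are Wiberg bond orders in the IAO basis, at B3LYP-D3(BJ)/def2-SVP. On the ketene carbon path the calculation finds lengths of 2.16 Å for O4-C8 and 2.18 Å for C5-C3 at the transition state of the substituted carbon at ketene carbon path. O4-C8 stands at 18% of its change in bond order, and C5-C3 stands at 28% of its change in bond order.

Over to the other orientation, where O4 meets C3 and C5 meets C8. The optimised structure has lengths of 2.44 Å for O4-C3 and 1.85 Å for C5-C8 at the transition state of the substituted carbon at acyl oxygen path. O4-C3 stands at 8% of its change in bond order, and C5-C8 stands at 47% of its change in bond order. C5-C8 is further along than O4-C3 at the transition state of the substituted carbon at acyl oxygen path. As for where the saddle points sit along the two paths, the transition state is early in both paths.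

Back to the energies: the barrier in electronic energy above the separated molecules at ωB97M-V/def2-TZVP//B3LYP-D3(BJ)/def2-SVP in the gas phase of the substituted carbon at acyl oxygen path lies 4.5 kcal/mol below that of the substituted carbon at ketene carbon path. The substituted carbon at acyl oxygen path is favoured over the substituted carbon at ketene carbon path, of the paths computed. A second pair of barriers belongs in these notes: the barrier in electronic energy above the separated molecules at B3LYP-D3(BJ)/def2-SVP in the gas phase on the substituted carbon at ketene carbon path, 20.8 kcal/mol, is higher than that on the substituted carbon at acyl oxygen path, 16.2 kcal/mol. Finally the products: the reaction energy in electronic energy between the separate, relaxed molecules of the two sides at ωB97M-V/def2-TZVP//B3LYP-D3(BJ)/def2-SVP in the gas phase on the substituted carbon at acyl oxygen path, -51.1 kcal/mol, is lower than that on the substituted carbon at ketene carbon path, -49.8 kcal/mol.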